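The question is which bonds change in `COC(OC)[C:4]1=[CH:8][C@H:9](OC)[C:6]1=O>>COC(OC)[C:4](/[CH:8]=[CH:9]\OC)=[C:6]=O` and how high the barrier of this step is. C6-C9 breaks, and no new pair of atoms is joined. Three further bonds change their order in the same step: C6-C4 rises to a double bond, C8-C9 rises to a double bond, and C4-C8 drops to a single bond.

The reactant as drawn holds a four-membered ring with a carbonyl group in it. Going round that ring, the atoms are C4, C8, C9 and C6, with the ring double bond at C4-C8 and the carbonyl carbon at C6. C4 carries the dimethoxymethyl group, C8 carries one hydrogen, and C9 carries one hydrogen and a methoxy group. C9 is the one stereocentre of the reactant.

Once C6-C9 breaks, the four carbons make an open chain in the order C6, C4, C8, C9. C6 now stands at the end of that chain, double-bonded to C4 and to its oxygen, and these three atoms are the ketene group. C8 and C9 are the two carbons of a carbon-carbon double bond, with the methoxy group on C9. As drawn, the methoxy group and C4 stand on the same side of that double bond, and the product has no stereocentre.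

The drawn bond orders along the carbon skeleton can be counted on each side: two, one, one and one in the ring; two, one and two in the chain. Both counts come to five. Reactant and product are isomers: every substituent stays on the carbon that held it, and the carbon-oxygen double bond at C6 stands in both structures. The whole change of bonding stays on these four carbons.

Each number in a solvent rests on single points at the gas-phase geometries, in electronic energy at B3LYP-D3(BJ)/def2-SVP, and is set against the gas phase; the barrier is counted from the minimum at the reactant end of the path; up to 0.5 kcal/mol counts as about the same. The calculation finds a barrier of 31.0 kcal/mol in the gas phase. For acetonitrile, the conductor-like model raises the barrier by 1.7 kcal/mol; SMD raises it by 2.1 kcal/mol. For toluene, the conductor-like model raises the barrier by 0.9 kcal/mol; SMD raises it by 1.3 kcal/mol. Of the two solvents in the conductor-like model, acetonitrile gives the higher barrier, by 0.8 kcal/mol. The charges are IAO charges. The labelled atoms are the carbons C4, C6, C8 and C9 as drawn, with the dimethoxymethyl group on C4, the carbonyl oxygen on C6, a hydrogen on C8 and the methoxy group on C9; C6-C9 breaks, C6-C4 and C8-C9 rise to double bonds, and C4-C8 drops to a single bond. At the transition state the labelled atoms bear about as much charge, signs aside, as at the reactant end of the path: within 0.10 e. Take the 8,461 steps computed alike whose labelled atoms bear about as much charge, signs aside, at the transition state, within 0.10 e: in every 100 of them acetonitrile in the conductor-like model lowers the barrier in 54, leaves it about the same in 33 and raises it in 13; this step is among the 13 with the higher barrier; in SMD acetonitrile raises this step's barrier.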